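`CC(C)=[C:5]=[O:4].CC(C)[C:8](C)=[C:3]=O`

Two methyl groups sit on the carbon next to C5 in `CC(C)=[C:5]=[O:4]`, and a methyl group and an isopropyl group sit on C8 in `CC(C)[C:8](C)=[C:3]=O`. C5 itself carries two neighbours: O4 and the carbon with the two methyl groups. C3 also carries two neighbours: C8 and an oxygen with no label. Each molecule is a ketene, a chain of carbon, carbon and oxygen joined by two double bonds. In dimethylketene the chain runs from the carbon with the two methyl groups through C5 to O4. In isopropylmethylketene it runs from C8 through C3 to the unlabelled oxygen.

The whole change is `CC(C)=[C:5]=[O:4].CC(C)[C:8](C)=[C:3]=O>>CC(C)=[C:5]1[O:4][C:3](=O)[C@:8]1(C)C(C)C`. The two molecules join at two places: C8-C5 forms, linking the substituted end of the isopropylmethylketene chain to the central carbon of dimethylketene, and C3-O4 forms, linking the central carbon of isopropylmethylketene to the oxygen of dimethylketene. C8-C3 drops to a single bond, and C5-O4 drops to a single bond.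

The product is `CC(C)=[C:5]1[O:4][C:3](=O)[C@:8]1(C)C(C)C`. It holds a four-membered ring of three carbons and one oxygen. The two methyl groups stay on their carbon, which stands outside the ring and is double-bonded to the ring carbon C5. The methyl group and the isopropyl group stay on C8, which now has four carbon neighbours and is drawn with a defined handedness. C3 lies in the ring between O4 and C8 and keeps the unlabelled oxygen as a carbonyl group.

This reaction's class has a card, which rests on 37 reactions of our own computing; each is, as drawn, a [2+2] cycloaddition of two ketenes to a 4-alkylidene beta-lactone (the diketene type), and has a path that joins its two ends; all of them pair two disubstituted ketenes. A barrier counts from the separated molecules; all energies are electronic, at ωB97M-V/def2-TZVP//B3LYP-D3(BJ)/def2-SVP in the gas phase. Eight of ten barriers of the card lie between 12.7 kcal/mol and 23.3 kcal/mol; the median is 16.9 kcal/mol. As an estimate for a member left out, the median of the others has a mean absolute error of 3.6 kcal/mol; for 38% of the members it lies within two kcal/mol. This reaction's own estimate, made without it, is 16.8 kcal/mol. Computed for this reaction itself, the barrier is 22.5 kcal/mol. Against the card's middle eight tenths this barrier lies inside the span. The estimate is 5.7 kcal/mol too low; this miss is larger than the card's mean error, 3.6 kcal/mol. At the saddle point, C8-C5: between 1.76 Å and 2.11 Å in eight of ten of the card's reactions, 1.99 Å by the card's estimate, 1.73 Å in the calculation; C3-O4: between 2.18 Å and 2.48 Å in eight of ten of the card's reactions, 2.35 Å by the card's estimate, 2.49 Å in the calculation. Judged by how far the bond changes have come, the transition state is early.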